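In `C[Si](C)(C)/[C:7](=[CH:6]/[C:2](Cl)=[CH2:9])[CH3:1]>>C[Si](C)(C)[C:7](/[CH:6]=[C:2](/Cl)[CH3:9])=[CH2:1]`, C7 carries the trimethylsilyl group and, in the reactant, the methyl carbon C1, while C2 carries chlorine and the methylene end C9. C6 joins C7 to C2 and bears one hydrogen. H1 sits on C1 in the reactant and on C9 in the product.

As drawn, from left to right, this step is a [1,5]-sigmatropic hydrogen shift.

Which bonds change? The H1-C1 bond breaks and the H1-C9 bond forms. C1-C7 rises to a double bond and C6-C2 rises to a double bond. C7-C6 drops to a single bond and C2-C9 drops to a single bond.

What should the climb to the saddle point cost? The forecaster reasoned that the diene must first reach its s-cis arrangement and that this would cost some energy. It reasoned that a carbon-hydrogen bond would be partly broken at the saddle point. The forecaster judged that the trimethylsilyl group on C7 would be only a slight help. The chlorine on C2 should likewise give no strong stabilisation of the delocalised saddle point.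

And the two ends of the path? The forecaster reasoned that two dienes of such like substitution should lie close in energy. It expected the silyl group to be at ease on a terminal alkene carbon. It expected a methyl group beside chlorine to give a slightly more stabilised alkene. The product should then lie below the reactant.

How high is the climb? Here the level is ωB97M-V/def2-TZVP//B3LYP-D3(BJ)/def2-SVP in the gas phase, energies are told in electronic energy and a barrier is measured from the reactant at its lowest located minimum, save where something else is named. In the calculation, the step faces a barrier of 36.6 kcal/mol in electronic energy above the reactant at its lowest located minimum at ωB97M-V/def2-TZVP//B3LYP-D3(BJ)/def2-SVP in the gas phase. The blind forecast of 34.0 kcal/mol for the barrier in electronic energy above the reactant at its lowest located minimum at ωB97M-V/def2-TZVP//B3LYP-D3(BJ)/def2-SVP in the gas phase came out 2.6 kcal/mol too low.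

What does the choice of level do to this number? Keeping the structures of the saddle point and of the minima on both sides as B3LYP-D3(BJ)/def2-SVP gave them, the barrier in electronic energy above the reactant at its lowest located minimum in the gas phase is 32.2 kcal/mol at B3LYP-D3(BJ)/def2-SVP, 34.0 kcal/mol at B3LYP/6-31G(d), 31.4 kcal/mol at PBE0-D3(BJ)/def2-TZVP, 36.1 kcal/mol at ωB97X-D/def2-TZVP and 36.6 kcal/mol at ωB97M-V/def2-TZVP. Level by level, in electronic energy in the gas phase, the change from B3LYP-D3(BJ)/def2-SVP to B3LYP/6-31G(d)//B3LYP-D3(BJ)/def2-SVP raises the barrier, counted from the reactant at its lowest located minimum, by 1.8 kcal/mol. Next, in electronic energy in the gas phase, the change from B3LYP-D3(BJ)/def2-SVP to PBE0-D3(BJ)/def2-TZVP//B3LYP-D3(BJ)/def2-SVP moves the barrier, counted from the reactant at its lowest located minimum, by 0.8 kcal/mol: the two values count as about the same. Then in electronic energy in the gas phase, the change from B3LYP-D3(BJ)/def2-SVP to ωB97X-D/def2-TZVP//B3LYP-D3(BJ)/def2-SVP raises the barrier, counted from the reactant at its lowest located minimum, by 3.9 kcal/mol.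

Where does the step lead? The path has a reaction energy of -1.2 kcal/mol in electronic energy between the minima at the two ends of the path at B3LYP-D3(BJ)/def2-SVP in the gas phase. The step shows a reaction energy of -1.3 kcal/mol in electronic energy between the minima at the two ends of the path at ωB97M-V/def2-TZVP//B3LYP-D3(BJ)/def2-SVP in the gas phase. The two species show a reaction energy of -1.3 kcal/mol in electronic energy between the reactant and the product, each at its lowest located minimum at ωB97M-V/def2-TZVP//B3LYP-D3(BJ)/def2-SVP in the gas phase. The blind forecast of -1.5 kcal/mol for the reaction energy in electronic energy between the reactant and the product, each at its lowest located minimum at ωB97M-V/def2-TZVP//B3LYP-D3(BJ)/def2-SVP in the gas phase came out 0.2 kcal/mol too low, which counts as a hit.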